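`C[N+:8](C)([O-:5])[CH2:7]/[CH:9]=[CH:3]/c1cccc(F)c1>>C[N:8](C)[O:5][C@@H:3](c1cccc(F)c1)[CH:9]=[CH2:7]`

`CC(C)(C)/[CH:3]=[CH:9]/[CH2:7][N+:8](C)(C)[O-:5]>>CC(C)(C)[C@H:3]([CH:9]=[CH2:7])[O:5][N:8](C)C`

The two reactions drawn here belong to one class: read from left to right, each is a [2,3]-Meisenheimer rearrangement of an allylic amine oxide.

Both the 3-fluorophenyl member and the tert-butyl member share one reacting frame: a nitrogen, N8, carries two methyl groups, the oxide oxygen O5 and the allylic methylene carbon C7, with C7 joined to C9 and C9 double-bonded to C3. N8 bears the formal positive charge and O5 the formal negative one, and each starting molecule is an amine oxide with no net charge. In both members C3-O5 forms and C7-N8 breaks. C3-C9 drops to a single bond and C9-C7 rises to a double bond. The one group that is changed sits directly on C3, the atom that gains the bond to oxygen. The 3-fluorophenyl member has an aromatic ring attached there through a ring carbon, with the fluorine at the meta position of that ring. The tert-butyl member has a quaternary carbon with three methyl groups attached there. Each product is a neutral hydroxylamine ether: the dimethylamino nitrogen N8 is bonded to O5, O5 is bonded to C3, and C3 carries its group, one hydrogen and a terminal alkene between C9 and C7.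

Both members' barriers are counted from the reactant at its lowest located minimum; the energies in both media rest on the geometries optimised in the gas phase; the barriers are given in electronic energy, all of them at B3LYP-D3(BJ)/def2-SVP; gaps of 1.0 kcal/mol or less are left uncalled.

In the gas phase the barrier is 9.2 kcal/mol for the 3-fluorophenyl member and 9.6 kcal/mol for the tert-butyl member, a gap of 0.4 kcal/mol: too close to call.

The barriers in a conductor-like polarizable continuum model of acetonitrile are 13.8 kcal/mol for the 3-fluorophenyl member and 16.0 kcal/mol for the tert-butyl member, a gap of 2.2 kcal/mol with the 3-fluorophenyl member as the lower.

Between the gas phase and the conductor-like model of acetonitrile the two barriers move by +4.6 kcal/mol (the 3-fluorophenyl member) and +6.4 kcal/mol (the tert-butyl member): the gap (the tert-butyl member's barrier less the 3-fluorophenyl member's) goes from +0.4 kcal/mol to +2.2 kcal/mol and so moves by 1.8 kcal/mol.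

Among 40 counted pairs that 31 reactions of the class form, the same change of medium moves a barrier by 4.6 kcal/mol in the median and a pair's gap by 0.9 kcal/mol, sizes without sign; eight of ten gaps move by 1.2 kcal/mol or less; among the 19 pairs with a called gap in the gas phase the order is the same in the conductor-like model of acetonitrile for 17, the other way round for none and too close to call for 2; the count takes in this pair too.

Where a further pair of the class comes in, take the gap in the gas phase as the estimate of the gap in the conductor-like model of acetonitrile, usually to within 1.2 kcal/mol; a single barrier is another matter: its median move, 4.6 kcal/mol, is at least twice the gap's, 0.9 kcal/mol; these numbers leave aside how near the continuum model comes to the truth.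

The gap of this pair moves by 1.8 kcal/mol, which lies beyond the 1.2 kcal/mol that covers eight cases of ten; and an order that cannot be called in the gas phase is called in the conductor-like model of acetonitrile: the lower barrier is the 3-fluorophenyl member's.

How often such an estimate holds was counted on some computed cases of the class; for further cases it may hold less often.

The gas-phase barriers are better taken from ωB97M-V/def2-TZVP, which on the same geometries gives 20.4 kcal/mol for the 3-fluorophenyl member and 20.6 kcal/mol for the tert-butyl member.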